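How long is the forming carbon-carbon bond at the transition state, and how high is the barrier for this step?

The step as drawn: `c1ccccc1[C:7](N(c1c(Cl)cccc1Cl)C(=O)CCl)=[CH2:4].C1CCC[CH:2]C1>>N(C(CCl)=O)([C:7]([CH2:4][CH:2]1CCCCC1)c1ccccc1)c1c(Cl)cccc1Cl`

What happens here is an attack of a carbon radical on the methylene end of a vinyl arene.

Reading the substrate atom by atom: C4 is a terminal methylene carbon, doubly bonded to C7. C7 carries a phenyl ring and an amide nitrogen. That nitrogen also holds a carbonyl group with a chloromethyl group on it, and a phenyl ring with a chlorine on each of the two carbons flanking the ring carbon bonded to nitrogen. The other partner is a six-membered carbon ring. Its radical carbon is C2, which carries one hydrogen and two ring neighbours.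

One bond forms, C4-C2, and none breaks as drawn. C4-C7 falls to a single bond. In the product the radical carbon is C7, bonded to the phenyl ring, the nitrogen and C4.

Two questions about geometry come next. How close are C4 and C2 at the transition state? And how much has C4-C7 stretched there, compared with the drawn double bond?

The transition state shows a C4-C2 separation of 2.40 Å at the saddle, with C4-C7 measuring 1.35 Å at the transition state. For comparison, the drawn double bond comes in with C4-C7 measuring 1.33 Å at the path's start. The other side of the step has C4-C2 measuring 1.54 Å at the product end of the path and C4-C7 measuring 1.49 Å in the path's last minimum.

Now the energies. For these notes, barriers count from the complex of both partners, as gas-phase free energy (low modes treated after Grimme, 1 atm and 298 K). A neural network potential named OrbMol v2 gave the geometries and energies.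

How high is the climb? This step has a barrier that comes to 6.0 kcal/mol. The barrier starts from a single conformer and arrangement of the partners, and a lower one may exist.

And the energy balance of the step? The calculation puts down a reaction energy that comes to -29.2 kcal/mol from the first minimum to the last. The potential imitates ωB97M-V with def2-TZVPD.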